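`CC[S@@:4](=O)c1ccccc1Cl.C[C:5](=[O:8])[O:7][OH:6]`

The sulfur atom S4 of `CC[S@@:4](=O)c1ccccc1Cl` carries an ethyl group, an oxygen and a benzene ring, and that ring bears a chlorine on the carbon next to the one bonded to S4. In the partner `C[C:5](=[O:8])[O:7][OH:6]`, O6 carries H6 and is joined to O7, and O7 is bonded to C5, which also holds a methyl group and the carbonyl oxygen O8. The reaction as drawn is `CC[S@@:4](=O)c1ccccc1Cl.C[C:5](=[O:8])[O:7][OH:6]>>CC[S@@:4](=O)(c1ccccc1Cl)=[O:6].C[C:5]([OH:8])=[O:7]`. The step drawn here, read from left to right, is an oxidation of a sulfoxide to a sulfone by a peracid. Reading the two sides against each other, the S4-O6 bond forms and the O6-O7 bond breaks, so that S4 ends with two oxygens. In the same step the O6-H6 bond breaks and the H6-O8 bond forms, which carries the hydrogen across to the carbonyl oxygen. On the acid side, C5-O8 drops to a single bond and O7-C5 rises to a double bond. How high is the barrier to all this, and what does that number mean when one saddle point can be counted from different starting points and at different levels? What follows is electronic energy at ωB97M-V/def2-TZVP on geometries from B3LYP-D3(BJ)/def2-SVP in the gas phase wherever nothing else is named, with each barrier counted from the separated molecules. The step then faces a 20.7 kcal/mol barrier in electronic energy above the separated molecules at ωB97M-V/def2-TZVP//B3LYP-D3(BJ)/def2-SVP in the gas phase. The second starting point is the complex of the two partners, the minimum at the reactant end of the path. The count from there comes to a 27.7 kcal/mol barrier in electronic energy above the complex of the two partners at ωB97M-V/def2-TZVP//B3LYP-D3(BJ)/def2-SVP in the gas phase. How far apart do the two zeros lie at the level used for the geometries? Counted from the complex of the two partners the barrier in electronic energy at B3LYP-D3(BJ)/def2-SVP in the gas phase is 13.0 kcal/mol higher than counted from the separated molecules. Keep basis-set superposition in mind: with a double-zeta basis, partners that sit close use each other's basis functions, so the complex and the saddle point both come out a few kcal/mol too low relative to the separated molecules. The next question concerns the level of theory, with all the structures held fixed. With the saddle point and the minima on both sides kept as optimised at B3LYP-D3(BJ)/def2-SVP, the barrier in electronic energy above the separated molecules in the gas phase comes to 9.6 kcal/mol at B3LYP-D3(BJ)/def2-SVP, 8.6 kcal/mol at B3LYP-D3(BJ)/6-31G(d), 23.6 kcal/mol at M06-2X/6-31G(d), 20.6 kcal/mol at ωB97X-D/def2-TZVP and 20.7 kcal/mol at ωB97M-V/def2-TZVP. Each of the other levels can now be held against the one used for the geometries. Set against B3LYP-D3(BJ)/def2-SVP, B3LYP-D3(BJ)/6-31G(d)//B3LYP-D3(BJ)/def2-SVP moves the barrier, counted from the separated molecules, by 1.0 kcal/mol, which counts as about the same, both in electronic energy in the gas phase. In the same comparison, set against B3LYP-D3(BJ)/def2-SVP, M06-2X/6-31G(d)//B3LYP-D3(BJ)/def2-SVP raises the barrier, counted from the separated molecules, by 14.0 kcal/mol, both in electronic energy in the gas phase. Finally, set against B3LYP-D3(BJ)/def2-SVP, ωB97X-D/def2-TZVP//B3LYP-D3(BJ)/def2-SVP raises the barrier, counted from the separated molecules, by 11.0 kcal/mol, both in electronic energy in the gas phase. Where does the step lead? The step has a -71.1 kcal/mol reaction energy in electronic energy between the minima at the two ends of the path at ωB97M-V/def2-TZVP//B3LYP-D3(BJ)/def2-SVP in the gas phase. The path shows a -52.8 kcal/mol reaction energy in electronic energy between the minima at the two ends of the path at B3LYP-D3(BJ)/def2-SVP in the gas phase.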